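`COC/[CH:9]=[CH:6]/[CH2:1][SiH:3](C)C>>COC[C@H:9]([CH:6]=[CH2:1])[SiH:3](C)C`

`CC(C)C/[CH:9]=[CH:6]/[CH2:1][SiH:3](C)C>>CC(C)C[C@H:9]([CH:6]=[CH2:1])[SiH:3](C)C`

The pair shown is made of two reactions of a single class: from left to right as drawn, a 1,3-silyl shift of an allylsilane each time.

Both reactions share the same four reacting atoms, Si3, C1, C6 and C9, and the same dimethylsilyl group, whose silicon is Si3. On the left-hand side of each stands an open chain: Si3 is bonded to the methylene carbon C1, C1 is bonded to C6, and C6 is joined to C9 by a double bond. On the right-hand side stands an isomer of that molecule, in which Si3 is bonded to C9 and C1 is the methylene end of a vinyl group. In both reactions, Si3-C9 is the new bond and Si3-C1 is lost. C1-C6 rises to a double bond, and C6-C9 drops to a single bond. The one group that differs stands on C9: a methoxymethyl group in the methoxymethyl member, an isobutyl group in the isobutyl member. It is bonded directly to C9 on each side, so it stands on an atom whose bonds change. On the right-hand side, C9 carries it alongside Si3, C6 and a hydrogen. In the methoxymethyl member the atom two bonds from C9 is an oxygen bearing a methyl group; in the isobutyl member it is a carbon bearing two methyl groups.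

Reaction energies are ranked with their signs, the more negative being the lower, and not ranked at 1.0 kcal/mol or less apart; reactants and products keep their gas-phase structures, and the solvent model is applied to these in a single-point calculation; both reaction energies are defined alike: the difference between the reactant and the product, each at its lowest located minimum, with the left-hand side subtracted; the four reaction energies are electronic energies, computed at B3LYP-D3(BJ)/def2-SVP. Taken in the gas phase, the reaction energy is 0.1 kcal/mol in the methoxymethyl member's case and 3.2 kcal/mol in the isobutyl member's: a difference of 3.1 kcal/mol, and the methoxymethyl member lies lower. The methoxymethyl member has a reaction energy of 0.9 kcal/mol in a conductor-like polarizable continuum model of acetonitrile, the isobutyl member one of 3.2 kcal/mol, so that the methoxymethyl member lies 2.3 kcal/mol lower. The isobutyl member's reaction energy less the methoxymethyl member's equals the energy of an exchange on paper, in which the isobutyl member's reaction runs forwards and the methoxymethyl member's backwards. The shifts from the gas phase to the conductor-like model of acetonitrile are +0.8 kcal/mol (the methoxymethyl member) and 0.0 kcal/mol (the isobutyl member); the difference between the two changes by 0.8 kcal/mol, from +3.1 kcal/mol to +2.3 kcal/mol. From 183 reactions of this class 241 pairs were formed and counted: one reaction energy shifts by 0.1 kcal/mol and a pair's difference by 0.2 kcal/mol (median sizes); in eight pairs out of ten the difference changes by 0.5 kcal/mol at most; for the 133 pairs that can be ranked in the gas phase, the ranking in the conductor-like model of acetonitrile is the same in 122, reversed in none and too close to call in 11; this pair is part of that count. For a pair of the class that was not counted, the difference in the gas phase is kept as the estimate in the conductor-like model of acetonitrile, with 0.5 kcal/mol either way covering eight cases out of ten; the ranking is kept in 122 of 133 ranked pairs; here the difference is no steadier than a single reaction energy, whose median shift is 0.1 kcal/mol against 0.2 kcal/mol; what is measured is the change of medium, not the error of the continuum model. This pair's own difference changes by 0.8 kcal/mol between the two settings, outside the rule's 0.5 kcal/mol; and the methoxymethyl member keeps the lower reaction energy from the gas phase to the conductor-like model of acetonitrile.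

How often such an estimate holds was counted on some computed cases of the class; for further cases it may hold less often.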